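The question is how high the barrier of the step `CCC(=O)[C:9]1=[N:4][C@@H:3](C)[CH2:5]1>>CCC(=O)[C:9](/[N:4]=[CH:3]/C)=[CH2:5]` stands, and which number that phrase names. C5-C3 breaks, C5-C9 rises to a double bond, N4-C3 rises to a double bond, and C9-N4 drops to a single bond. The step drawn here, read from left to right, is a four-electron ring opening of a 1-azetine. The reactant is a four-membered ring of three carbons and one nitrogen, with a ketone side chain on one ring carbon and a methyl group on another. In the product, the four former ring atoms form an open chain with two double bonds.

Four questions are open. How high does the saddle point stand above the reactant? How far does that height move from one kind of energy to the next? From which minimum does the count start? What energy separates the two ends of the path?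

The level is ωB97M-V/def2-TZVP//B3LYP-D3(BJ)/def2-SVP in the gas phase and the energies are given in electronic energy, unless something else is named; a barrier is counted from the reactant at its lowest located minimum. For the saddle point of this ring opening, the calculation arrives at a 34.0 kcal/mol barrier in electronic energy above the reactant at its lowest located minimum at ωB97M-V/def2-TZVP//B3LYP-D3(BJ)/def2-SVP in the gas phase.

Zero-point energy is the vibrational energy that a molecule keeps even in its lowest vibrational state. Once this term enters, the step carries a 31.9 kcal/mol barrier in electronic energy with zero-point energy above the reactant at its lowest located minimum at ωB97M-V/def2-TZVP//B3LYP-D3(BJ)/def2-SVP in the gas phase. The same correction can also be stated as a shift: going from electronic energy to electronic energy with zero-point energy at B3LYP-D3(BJ)/def2-SVP in the gas phase lowers the barrier, counted from the reactant at its lowest located minimum, by 2.1 kcal/mol.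

Enthalpy is the next kind of energy to place. Here the computed step has a 32.0 kcal/mol barrier in enthalpy above the reactant at its lowest located minimum at ωB97M-V/def2-TZVP//B3LYP-D3(BJ)/def2-SVP in the gas phase.

Free energy comes next, and the question from the start applies to it as well. The step now stands at a 31.9 kcal/mol barrier in free energy (harmonic, 1 atm) above the reactant at its lowest located minimum at ωB97M-V/def2-TZVP//B3LYP-D3(BJ)/def2-SVP in the gas phase. As a shift, going from electronic energy to free energy (harmonic, 1 atm) at B3LYP-D3(BJ)/def2-SVP in the gas phase lowers the barrier, counted from the reactant at its lowest located minimum, by 2.0 kcal/mol.

The treatment of the low modes is a further choice within free energy. With the treatment named after Grimme, the step has a 31.8 kcal/mol barrier in free energy (low modes after Grimme, 1 atm) above the reactant at its lowest located minimum at ωB97M-V/def2-TZVP//B3LYP-D3(BJ)/def2-SVP in the gas phase.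

The standard state is the remaining choice. Taken with the harmonic modes, the new standard state gives a 31.9 kcal/mol barrier in free energy (harmonic, 1 M) above the reactant at its lowest located minimum at ωB97M-V/def2-TZVP//B3LYP-D3(BJ)/def2-SVP in the gas phase. Taken with the Grimme treatment, it gives a 31.8 kcal/mol barrier in free energy (low modes after Grimme, 1 M) above the reactant at its lowest located minimum at ωB97M-V/def2-TZVP//B3LYP-D3(BJ)/def2-SVP in the gas phase.

From which point is the count made? The minimum that the path itself reaches at its reactant end is a starting point of its own. Counted from there, the step has a 34.0 kcal/mol barrier in electronic energy above the minimum at the reactant end of the path at ωB97M-V/def2-TZVP//B3LYP-D3(BJ)/def2-SVP in the gas phase.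

Where does the step lead? The ring opening has a reaction energy of -3.9 kcal/mol in electronic energy between the minima at the two ends of the path at ωB97M-V/def2-TZVP//B3LYP-D3(BJ)/def2-SVP in the gas phase. It also has a reaction energy of -8.5 kcal/mol in electronic energy between the minima at the two ends of the path at B3LYP-D3(BJ)/def2-SVP in the gas phase.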